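`COc1cccc([C:2]2=[CH:8][CH2:4][C:9](=[O:6])[C@H:5]2C)c1`

The carbonyl carbon C9 of the ketone stands between two ring neighbours: C4, a methylene carbon, and C5, which carries one hydrogen and a methyl group. C5 is also bonded to C2, which bears a meta-methoxyphenyl group. C2 is joined by a double bond to C8, a carbon with one hydrogen that is bonded to C4, and these five carbons make up a five-membered ring. The step is drawn as `COc1cccc([C:2]2=[CH:8][CH2:4][C:9](=[O:6])[C@H:5]2C)c1>>COc1cccc(/[C:2]([CH:8]=[CH2:4])=[CH:5]/C)c1.[C-:9]#[O+:6]`. The step drawn here, read from left to right, is a cheletropic loss of carbon monoxide from a cyclic ketone to a diene.

Two bonds break: C4-C9 and C5-C9, the two ring bonds at the carbonyl carbon. C9 leaves with O6 as carbon monoxide, `[C-:9]#[O+:6]`, drawn with a formal negative charge on C9 and a formal positive charge on O6. The C9-O6 bond is double in the ketone and triple in carbon monoxide. The remaining four ring carbons, C5, C2, C8 and C4, form an open chain in the diene `[CH2:4]=[CH:8]/[C:2](=[CH:5]\C)c1cccc(OC)c1`. C2-C5 rises to a double bond, C4-C8 rises to a double bond, and C8-C2 drops to a single bond. C4 ends the diene as a methylene carbon, and C2 is an inner diene carbon bearing the meta-methoxyphenyl group. C5 is a stereocentre in the ketone and an alkene carbon in the diene, with the geometry of the C2-C5 double bond specified in the drawing.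

The barriers told here are electronic energies, all at B3LYP-D3(BJ)/def2-SVP; a barrier is counted from the reactant at its lowest located minimum; nothing was optimised in a solvent model: the gas-phase geometries are kept, and the energy in such a model is computed on them as they are. This step's barrier stands at 58.0 kcal/mol in the gas phase and at 60.0 kcal/mol in a conductor-like polarizable continuum model of acetonitrile; the shift with the change of medium is +2.0 kcal/mol. Looking at all 453 counted steps of this class, eight of ten shifts lie from +1.0 kcal/mol to +2.4 kcal/mol, around a median of +1.9 kcal/mol; this step is one of the counted; it lies within that span. Where a further step of this class comes in, the barrier in the conductor-like model of acetonitrile is estimated as the one in the gas phase plus 1.9 kcal/mol; the margin on that is 0.9 kcal/mol, the farthest that the span runs from its median; what the margin covers is the shift's spread among the counted steps, not a model's error. With this step's own numbers the rule reads 58.0 kcal/mol plus 1.9 kcal/mol, or 59.9 kcal/mol, while the conductor-like model of acetonitrile gives 60.0 kcal/mol; the two lie 0.1 kcal/mol apart, inside the margin; had nothing been added, 2.0 kcal/mol would lie between the two.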